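How high is the barrier of the step `O=CC1(C=O)C[C:4](=[S:7])C1.C[C:5](=[O:10])[O:2][OH:8]>>O=CC1(C=O)C[C:4](=[S:7]=[O:8])C1.C[C:5]([OH:10])=[O:2]`, and how much does that barrier move when the two formyl groups on the ring give way to other groups?

What do the members have in common? The ring is four-membered in each of them, and all of its atoms are carbon. One of those carbons carries a sulfur through a double bond. The reagent in every member is peracetic acid, `C[C:5](=[O:10])[O:2][OH:8]`. Reading the labels across the drawn reaction, S7 ends up bonded to O8, and that oxygen comes off the acid: S7-O8 forms and O8-O2 breaks. The hydrogen of the acid changes hands in the same step: O8-H8 breaks and H8-O10 forms. So two bonds form and two break. The acid fragment also changes as drawn: O2-C5 rises to a double bond and C5-O10 drops to a single bond. The formyl ring ends as `O=CC1(C=O)CC(=S=O)C1`, and the acid leaves as `CC(=O)O`.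

What differs, and where does it sit? The difference lies at one ring carbon alone, the one across the ring from the carbon that bears the sulfur. A methylene carbon stands on either side of it. Three bonds separate it from S7, whichever way round the ring one counts. The four rings are `O=CC1(C=O)CC(=S)C1` for the formyl member, `FC1(F)CC(=S)C1` for the fluoro member, `N#CCC1(CC#N)CC(=S)C1` for the cyanomethyl member and `FC(F)(F)C1(C(F)(F)F)CC(=S)C1` for the trifluoromethyl member. Grouped by the atom directly on that ring carbon, the fluoro member stands alone with its two fluorine atoms, while the other three attach through carbon. Among those three, the formyl carbon carries a double bond to oxygen, the cyanomethyl group puts a methylene carbon between the ring and the cyano group, and each trifluoromethyl carbon carries three fluorine atoms.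

How high is the climb, then? From here on, energies are given in electronic energy at ωB97M-V/def2-TZVP//B3LYP-D3(BJ)/def2-SVP in the gas phase and a barrier is counted from the separated molecules, unless something else is named. The calculation gives a barrier for the formyl member of 17.7 kcal/mol in electronic energy above the separated molecules at ωB97M-V/def2-TZVP//B3LYP-D3(BJ)/def2-SVP in the gas phase. The barrier in electronic energy above the separated molecules at ωB97M-V/def2-TZVP//B3LYP-D3(BJ)/def2-SVP in the gas phase for the fluoro member, 18.7 kcal/mol, and that for the cyanomethyl member, 18.4 kcal/mol, are about the same. The remaining member has a barrier for the trifluoromethyl member of 19.1 kcal/mol in electronic energy above the separated molecules at ωB97M-V/def2-TZVP//B3LYP-D3(BJ)/def2-SVP in the gas phase. All four barriers lie within a range of 1.4 kcal/mol between the lowest and the highest value of the barrier in electronic energy above the separated molecules at ωB97M-V/def2-TZVP//B3LYP-D3(BJ)/def2-SVP in the gas phase in the series.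

Does the reaction energy change from member to member along with the barrier? The formyl ring and its acid end with a reaction energy of -45.9 kcal/mol in electronic energy between the separate, relaxed molecules of the two sides at ωB97M-V/def2-TZVP//B3LYP-D3(BJ)/def2-SVP in the gas phase for the formyl member. Alongside it stands a reaction energy of -46.3 kcal/mol in electronic energy between the separate, relaxed molecules of the two sides at ωB97M-V/def2-TZVP//B3LYP-D3(BJ)/def2-SVP in the gas phase for the fluoro member. The cyanomethyl ring comes with a reaction energy of -46.0 kcal/mol in electronic energy between the separate, relaxed molecules of the two sides at ωB97M-V/def2-TZVP//B3LYP-D3(BJ)/def2-SVP in the gas phase for the cyanomethyl member. For the trifluoromethyl ring the computed value is a reaction energy of -45.2 kcal/mol in electronic energy between the separate, relaxed molecules of the two sides at ωB97M-V/def2-TZVP//B3LYP-D3(BJ)/def2-SVP in the gas phase for the trifluoromethyl member.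

Where on the path does the saddle point lie? In what comes next, by bond order is meant the Wiberg bond order in the IAO basis, by charge the IAO charge, at B3LYP-D3(BJ)/def2-SVP. The transition state is early in all four members.

What are the four reacting distances there? For the formyl member the optimised structure has S7-O8 at 2.11 Å and H8-O10 at 1.63 Å and O8-H8 at 1.01 Å and O8-O2 at 1.87 Å at the transition state of the formyl member. The fluoro ring brings S7-O8 at 2.13 Å and H8-O10 at 1.65 Å and O8-H8 at 1.01 Å and O8-O2 at 1.87 Å at the transition state of the fluoro member. The cyanomethyl ring comes with S7-O8 at 2.09 Å and H8-O10 at 1.63 Å and O8-H8 at 1.01 Å and O8-O2 at 1.86 Å at the transition state of the cyanomethyl member, and the trifluoromethyl ring with S7-O8 at 2.08 Å and H8-O10 at 1.60 Å and O8-H8 at 1.02 Å and O8-O2 at 1.88 Å at the transition state of the trifluoromethyl member.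

How do the bonds stand against each other within one member? Has S7-O8 come further than H8-O10 in the formyl ring? At the transition state of the formyl member, S7-O8 is further along than H8-O10. And the two bonds that break at O8? At the transition state of the formyl member, O8-O2 is further along than O8-H8. The fluoro ring gives its own pairs: at the transition state of the fluoro member, O8-O2 is further along than H8-O10, and at the transition state of the fluoro member, S7-O8 is further along than O8-H8. The other two rings add at the transition state of the cyanomethyl member, O8-O2 is further along than H8-O10, and at the transition state of the trifluoromethyl member, O8-H8 is less advanced than S7-O8.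

What charge do the reacting atoms carry in these structures? At the sulfur, the formyl ring has 0.31 e on S7 at the transition state of the formyl member, beside 0.31 e on S7 at the transition state of the fluoro member. The two remaining rings show 0.31 e on S7 at the transition state of the cyanomethyl member and 0.33 e on S7 at the transition state of the trifluoromethyl member. O10, the oxygen that takes up H8, comes next. In rising order of the charge on O10 at the transition state: the fluoro member, -0.54 e; the cyanomethyl member, -0.51 e, and the formyl member, -0.51 e, and the trifluoromethyl member, -0.51 e, about the same.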